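The first thought on seeing the structures goes to the ring and the small radical beside it: `c1[c:2]([cH:5][c:3](N(Cc2ccc(C(C)C)cc2)Cc2ccc(F)cc2F)cc1)S(=O)(=O)N.[CH3:4]>>C1C=[C:2]([C@@H:5]([CH3:4])[C:3](N(Cc2ccc(cc2)C(C)C)Cc2ccc(cc2F)F)C=1)S(N)(=O)=O`

In kind, the step is an addition of a small carbon radical to a carbon of a six-membered aromatic ring.

What does the ring gain and give up? The new bond is C5-C4. The forecaster reasoned that this bond should more than repay the cost to the ring. It expected an early transition state that resembles the reactants. The methyl carbon should stand well separated from C5 there.

Where should the unpaired electron go? Addition at C5 should place it mainly on C3, on C2 and on the carbon para to C5. The forecaster expected the nitrogen lone pair to stabilise the radical at C3. The sulfonyl group should accept some density at C2. The forecaster reasoned that the weakly nucleophilic methyl radical should gain slightly from the sulfonamide group. It argued that the amino group should offset part of that polar benefit, and that spin delocalisation should help even so.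

What should the two neighbours of C5 cost? The forecaster reasoned that the small methyl radical should pay a small penalty between them.

What should all this come to? The forecaster reasoned from methyl adding to unsubstituted benzene. It expected the substituents to bring that barrier down slightly. It expected a long forming C5-C4 bond for such an early transition state.

How large is the barrier? For the energies, gas-phase electronic energy is meant, counted from the isolated molecules.

Coordinates and energies are those of the neural network potential OrbMol v2.

The whole step comes with a reaction energy of -24.6 kcal/mol between the separate, relaxed molecules of the two sides. The climb to the saddle point is a barrier that comes to 4.6 kcal/mol. The blind guess of 6.5 kcal/mol for the barrier lies 1.9 kcal/mol over the calculated value. The barrier rests on a single starting conformer.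

What becomes of the ring bonds at C5? In the drawn product, C5 carries the methyl group and a hydrogen, and C3-C5 and C2-C5 are single bonds. The computed geometries begin with C3-C5 at 1.40 Å at the reactant end of the path and C2-C5 measuring 1.39 Å at the start of the path. Next come C3-C5 measuring 1.43 Å at the saddle and C2-C5 measuring 1.40 Å in the transition structure. The third picture has C3-C5 of length 1.51 Å in the path's last minimum, C2-C5 measuring 1.50 Å at the product end and C5-C4 measuring 1.55 Å at the end of the path.

That leaves the distance between the two reacting carbons at the top of the climb. The computed structure has a C5-C4 distance of 2.24 Å at the saddle. The guess of 2.30 Å for C5-C4 is 0.06 Å longer than the calculated value. The potential mimics ωB97M-V in def2-TZVPD. The energy of the separated reactants was raised by four tenths of a kcal/mol, to match DFT on related steps.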